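In `N[CH2:4][CH:6](CO)[OH:9].[NH:8]=[CH2:1]>>OC[CH:6]=[O:9].N[CH2:4][CH2:1][NH2:8]`, C6 carries a hydroxyl group, O9 with its hydrogen H9, along with a hydroxymethyl group and one hydrogen, and its remaining neighbour is C4, a methylene carbon that bears a primary amino group. The partner `[NH:8]=[CH2:1]` is methanimine: C1 is a methylene carbon, double-bonded to N8, and N8 bears one hydrogen. The other molecule, `N[CH2:4][CH:6]([OH:9])CO`, is an amino diol: an amino group and two hydroxyl groups on a chain of three carbons. By its class are meant the steps of two public data sets, computed anew, that share its pattern of bonds formed, broken and changed in order between the same elements. Two bonds form and two break. C6-C4 breaks and C1-C4 forms: the aminomethyl unit that hung on C6 ends up on the imine carbon C1. O9-H9 breaks and N8-H9 forms: the hydroxyl hydrogen passes from O9 to the imine nitrogen N8. C6-O9 rises to a double bond and C1-N8 drops to a single bond. The amino group on C4, the hydroxymethyl group on C6 and the two hydrogens on C1 stay where they are, with no bond to them changing. At the saddle point the reacting atoms form a ring of six atoms: C1, C4, C6, O9, H9 and N8. The products are glycolaldehyde `[O:9]=[CH:6]CO` and ethylenediamine `N[CH2:4][CH2:1][NH2:8]`. What is new in them: C6 is an aldehyde carbon bearing the hydroxymethyl group, N8 is an amino nitrogen with two hydrogens, and a carbon-carbon bond joins C1 to C4, giving a two-carbon chain with an amino group at each end. Gas phase, electronic energies, barriers from the separated molecules; the geometries come from B3LYP-D3(BJ)/def2-SVP. The barrier of this step: 64.8 kcal/mol at M06-2X/def2-TZVP; 65.7 kcal/mol at ωB97M-V/def2-TZVP; the move, +0.9 kcal/mol. That move has a median of +0.6 kcal/mol in its class (130 steps computed alike) and runs from -0.6 kcal/mol to +1.4 kcal/mol in eight of ten: this step lies inside that span. In eight of ten or more of these steps the class's median, added to the barrier at M06-2X/def2-TZVP, gave the barrier at ωB97M-V/def2-TZVP to within 1.2 kcal/mol: on a next step of the class computed alike allow for that much. For this step too the sum came within the allowance: 65.4 kcal/mol, 0.3 kcal/mol from its barrier at ωB97M-V/def2-TZVP; with nothing added the two barriers lie 0.9 kcal/mol apart; this step is itself among the 130 steps counted.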